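`CC(=O)[CH:6]=[N+:1]=[N-:4].CO/[CH:7]=[CH:3]/C`

The ring of atoms in which the bonds change has five members at the saddle point, C6, N1, N4, C7 and C3, in this reaction: `CC(=O)[CH:6]=[N+:1]=[N-:4].CO/[CH:7]=[CH:3]/C>>CO[C@H:7]1[N:4]=[N:1][C@@H:6](C(C)=O)[C@@H:3]1C`. The step drawn here, read from left to right, is a 1,3-dipolar cycloaddition of a diazo compound to an alkene.

The diazo compound is `CC(=O)[CH:6]=[N+:1]=[N-:4]`. It is a methyl ketone, and its acetyl group sits on C6, which also carries one hydrogen and is double-bonded to N1. N1 bears the formal plus charge and is double-bonded in turn to the end nitrogen, N4, which bears the formal minus charge. The alkene is `C/[CH:3]=[CH:7]/OC`, with C7 double-bonded to C3. C7 carries a methoxy group through its oxygen, plus one hydrogen; C3 carries a methyl group and one hydrogen. Methoxy and methyl are drawn trans across the double bond.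

Two bonds form in the same step. C6-C3 is a new bond between the diazo carbon and the alkene carbon with the methyl group. N4-C7 is a new bond between the end nitrogen and the alkene carbon with the methoxy group. C6-N1 drops to a single bond, and C3-C7 drops to a single bond. N1-N4 is drawn as a double bond on both sides of the arrow, and both nitrogens stay in the molecule.

The product is `CO[C@H:7]1[N:4]=[N:1][C@@H:6](C(C)=O)[C@@H:3]1C`. Its new ring runs through C6, C3, C7, N4 and N1, and neither nitrogen bears a formal charge any more. C6 bears the acetyl group, C3 the methyl group and C7 the methoxy group, each with one hydrogen, and all three carbons are stereocentres as drawn.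

B3LYP-D3(BJ)/def2-SVP, gas phase, for energies, geometries and harmonic frequencies alike; in this class two molecules meet at the saddle point, and both barriers count from the separated molecules. The energy that vibrations keep at absolute zero, the zero-point energy, differs between starting point and saddle point: that difference is added. The barrier goes from 17.2 kcal/mol in electronic energy to 18.3 kcal/mol with zero-point energy: by +1.1 kcal/mol. 641 reactions of the class are counted: their median correction is +1.6 kcal/mol, and four of five run from +1.2 kcal/mol to +2.0 kcal/mol. What to try on a further reaction of the class: add 1.6 kcal/mol, allow a margin of 0.4 kcal/mol; at least four cases in five stayed inside that. 17.2 kcal/mol plus 1.6 kcal/mol makes 18.8 kcal/mol; computed: 18.3 kcal/mol; the gap, 0.5 kcal/mol, lies outside the margin.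

How often such an estimate holds was counted on some computed cases of the class; for further cases it may hold less often.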